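A: Take the structures as drawn. The first reactant is `CN(C)C[C:5](=O)[C:8](C)([CH3:3])N`, the second `C=C[C:5](=O)[C:8](C)([CH3:3])N`. In both, C8 bears an amino group, a methyl group and the methyl carbon C3 with H3, and C8 is bonded to the carbonyl carbon C5.

B: And the products?

A: `[CH2:3]=[C:8](C)N` in both cases, plus an aldehyde: `CN(C)C[CH:5]=O` or `C=C[CH:5]=O`. C5-H3 forms, C3-H3 breaks, C8-C5 breaks. The reacting atoms form a ring of four atoms at the transition state.

B: Where does the varied group sit?

A: Directly on C5, an atom that gains one bond and gives up another. In one member it is a (dimethylamino)methyl group, in the other a vinyl group.

B: What would one say from the structures alone?

A: The forecaster reasoned that a vinyl group conjugated with the carbonyl could delocalise whatever radical or negative character builds up at C5 and on the oxygen. It thought the saturated (dimethylamino)methyl group would offer no such help, and that its nitrogen lone pair would be repulsive toward the arriving hydrogen. The forecaster also assumed that this nitrogen would interact with the primary amino group in the reactant and thereby stabilise the reactant. It expected the vinyl member to have the lower barrier, by a small margin.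

B: Name the convention for the energies.

A: Throughout, energies are given in electronic energy at B3LYP-D3/TZVP in the gas phase, unless something else is named, and a barrier is counted from the reactant as the data set optimised it on its own. The energies are the RGD1 data set's own, at B3LYP-D3/TZVP; the set assigned each saddle point to its reaction with a trained classifier and reports no path followed from any of them at a DFT level; bond orders and charges are ours, at B3LYP-D3(BJ)/def2-SVP on the data set's geometries. On which member has which barrier: the blind forecast that the vinyl member would have the lower barrier does not hold: the barrier in electronic energy at B3LYP-D3/TZVP in the gas phase (above the reactant as the data set optimised it on its own) for the vinyl member, 79.5 kcal/mol, is higher than that for the (dimethylamino)methyl member, 77.4 kcal/mol.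

B: And the size of the gap?

A: The blind forecast of 2.0 kcal/mol for the gap by which the vinyl member would lie below the other, both barriers taken in electronic energy at B3LYP-D3/TZVP in the gas phase (above the reactant as the data set optimised it on its own), came out 4.1 kcal/mol too large. Stated from one member to the other, the barrier in electronic energy at B3LYP-D3/TZVP in the gas phase (above the reactant as the data set optimised it on its own) of the (dimethylamino)methyl member lies 2.1 kcal/mol below that of the vinyl member.

B: Where does each step come out in energy?

A: For the two product sides, the reaction energy in electronic energy at B3LYP-D3/TZVP in the gas phase (between the molecules of the two sides, each as the data set optimised it on its own) for the (dimethylamino)methyl member, 21.9 kcal/mol, is higher than that for the vinyl member, 19.4 kcal/mol.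

B: Now the saddle points. The group stands on C5. I would ask about C8-C5.

A: In the optimised structures, C8-C5 at the transition state of the vinyl member, 1.88 Å, is longer than that bond at the transition state of the (dimethylamino)methyl member, 1.82 Å.

B: How are bond orders defined here?

A: For what comes next, bond orders are Wiberg bond orders in the IAO basis, at B3LYP-D3(BJ)/def2-SVP on the data set's geometries. On that bond's share: C8-C5 has made 39% of its change in bond order at the transition state of the (dimethylamino)methyl member, and C8-C5 has made 44% of its change in bond order at the transition state of the vinyl member.

B: Then the other bond at C5, the one to H3.

A: For its length, C5-H3 at the transition state of the vinyl member, 1.27 Å, and that bond at the transition state of the (dimethylamino)methyl member, 1.25 Å, are about the same. In terms of bond order, the share of its change in bond order that C5-H3 has made at the transition state of the vinyl member, 57%, is smaller than that at the transition state of the (dimethylamino)methyl member, 63%.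

B: Within each member, how do the bonds compare?

A: For the amine-bearing one, at the transition state of the (dimethylamino)methyl member, C3-H3 is further along than C8-C5, and C5-H3 is further along than C8-C5 at the transition state of the (dimethylamino)methyl member. For the other, at the transition state of the vinyl member, C8-C5 is less advanced than C3-H3. Overall, the transition state is central in both members.

B: That leaves the bond from C3 to H3.

A: The computed geometries say that C3-H3 at the transition state of the vinyl member, 1.47 Å, is shorter than that bond at the transition state of the (dimethylamino)methyl member, 1.54 Å.

B: Does that distance go along with the barrier here?

A: In this pair the lower barrier in electronic energy at B3LYP-D3/TZVP in the gas phase goes with the longer C3-H3 distance at the transition state.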